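`CCC(=O)c1cccc([C:2]#[N+:5][S-:1])c1.[CH:6]#[CH:9]>>CCC(=O)c1cccc(-[c:2]2[n:5][s:1][cH:9][cH:6]2)c1`

`COCc1cccc([C:2]#[N+:5][S-:1])c1.[CH:6]#[CH:9]>>COCc1cccc(-[c:2]2[n:5][s:1][cH:9][cH:6]2)c1`

The two reactions shown share their class: either one, taken from left to right as drawn, is a 1,3-dipolar cycloaddition of a nitrile sulfide to an alkyne.

The single change between the two structures is one substituent on the benzene ring: the propanoyl member carries a propanoyl group, joined to the ring through its carbonyl carbon, and the methoxymethyl member carries a methoxymethyl group, joined to the ring through its methylene carbon. The left-hand side of each reaction holds two molecules. One is the aryl nitrile sulfide, with C2 on the benzene ring, a triple bond between C2 and N5, a formal positive charge on N5 and a formal negative charge on S1. The other is acetylene, with a triple bond between C6 and C9. The right-hand side of each reaction holds one uncharged molecule, in which a five-membered ring of three carbons, one nitrogen and one sulfur hangs on the benzene ring. Around this ring the atoms run C2, N5, S1, C9, C6. Two new bonds stand here: C2-C6 forms and S1-C9 forms. C2-N5 and C6-C9, triple bonds on the left-hand side, are double bonds in the Kekulé drawing of the ring. On both sides the changed group stands on a ring carbon three bonds from C2, with two ring carbons between it and C2, and it is attached to none of the atoms whose bonds change.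

Only the kind of energy changes; level and medium stay B3LYP-D3(BJ)/def2-SVP and the gas phase; lower means further towards the negative; at 1.0 kcal/mol or less apart, two reaction energies are too close to call; the structures of reactants and products were optimised once, at B3LYP-D3(BJ)/def2-SVP, and their harmonic frequencies come from that level too; a reaction energy is, for both members, the difference between the separate, relaxed molecules of the two sides, left-hand side subtracted from right-hand side; zero-point correction means adding, for each molecule, the energy that its harmonic vibrations keep at absolute zero.

Taken in electronic energy, the reaction energy is -83.8 kcal/mol in the propanoyl member's case and -82.6 kcal/mol in the methoxymethyl member's: the propanoyl member is lower in reaction energy by 1.2 kcal/mol.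

For the reaction energy in the zero-point-corrected energy the calculation returns -78.9 kcal/mol for the propanoyl member and -77.7 kcal/mol for the methoxymethyl member; the difference comes to 1.2 kcal/mol, and the lower value belongs to the propanoyl member.

Subtracting the propanoyl member's reaction energy from the methoxymethyl member's gives the energy of a formal exchange: the methoxymethyl member's reaction forwards, the propanoyl member's backwards.

On going from electronic energy to the zero-point-corrected energy the reaction energy of the propanoyl member shifts by +4.9 kcal/mol, the one of the methoxymethyl member by +4.9 kcal/mol: the difference stays at +1.2 kcal/mol, the same to the tenth.

The count for this class covers 363 pairs built from 281 reactions: a reaction energy shifts by 4.0 kcal/mol in the median, a difference by 0.1 kcal/mol (sizes only); eight in ten differences change by 0.3 kcal/mol at most; of 186 pairs with a lower member in electronic energy, that member is still the lower in the zero-point-corrected energy in 178, the other one in none, and the call is too close in 8; this pair was itself counted.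

If a further pair from the class is to be judged, estimate the difference in the zero-point-corrected energy by the one in electronic energy; eight times out of ten the two lie within 0.3 kcal/mol; the lower member stays the lower in 178 of 186 pairs that can be ranked; one reaction energy alone shifts by 4.0 kcal/mol in the median, at least double the 0.1 kcal/mol of a difference; the accuracy of the harmonic treatment is not what these counts test.

In this pair the difference is the same to the tenth at both settings, within the rule's 0.3 kcal/mol; the propanoyl member stays the lower member, in electronic energy and in the zero-point-corrected energy.

How often such an estimate holds was counted on some computed cases of the class; for further cases it may hold less often.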